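`C[C@H:3]1[CH:9]=[C:1](c2ccc(C#N)cc2)[CH2:6][S:5]1(=O)=O`

Notes to self: read the drawing before anything else. C3 carries a methyl group and one hydrogen, and it is bonded to S5 and C9. C6, on the other side of the sulfur, is a plain methylene bonded to S5 and C1. C9 has one hydrogen and a double bond to C1, and C1 carries the cyanophenyl group. S5 has its two oxygens. The whole thing is a cyclic sulfone with a five-membered ring. One path starts from `C[C@H:3]1[CH:9]=[C:1](c2ccc(C#N)cc2)[CH2:6][S:5]1(=O)=O`, the other from `C[C@@H:3]1[CH:9]=[C:1](c2ccc(C#N)cc2)[CH2:6][S:5]1(=O)=O`, and the two drawings differ only in the handedness at C3. They are mirror images, and either enantiomer can take either path.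

Both paths lose sulfur dioxide, `O=[S:5]=O`. C3-S5 and C6-S5 break, C3-C9 and C1-C6 rise to double bonds, and C9-C1 drops to a single bond. The list of bonds is the same on both paths. What differs is the name of the product: the E-alkene path runs `C[C@H:3]1[CH:9]=[C:1](c2ccc(C#N)cc2)[CH2:6][S:5]1(=O)=O>>C/[CH:3]=[CH:9]/[C:1](c1ccc(C#N)cc1)=[CH2:6].O=[S:5]=O` and the Z-alkene path runs `C[C@@H:3]1[CH:9]=[C:1](c2ccc(C#N)cc2)[CH2:6][S:5]1(=O)=O>>C/[CH:3]=[CH:9]\[C:1](c1ccc(C#N)cc1)=[CH2:6].O=[S:5]=O`.

The forecaster reasoned that the two reactants would be identical in energy and that all of the difference would come from the transition state. It pictured the ring carbons C3 and C6 turning as both bonds to sulfur broke in concert. The methyl on C3 would turn outward on the way to the E-alkene and inward on the way to the Z-alkene. The forecaster reasoned that the outward methyl would swing into open space, away from the hydrogen on C9 and from C1, but it was mistaken about that hydrogen, which ends up cis to the methyl in the E-alkene. The inward methyl should press toward the hydrogen on C6 and toward C1, and it should distort the forming pi bond between C3 and C9. The forecaster expected that the cyanophenyl group would stabilize both transition states equally, but that it would add slightly to what the inward methyl would have to contend with. It argued that the product side should lean the same way, with the methyl of the Z diene cis to a substituted carbon. The forecaster expected that the E-alkene path would have the lower barrier, and it guessed a definite size for the gap.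

Unless something else is named, an energy here is an electronic energy at ωB97M-V/def2-TZVP on geometries from B3LYP-D3(BJ)/def2-SVP in the gas phase, and a barrier is counted from the reactant at its lowest located minimum. The blind forecast that the E-alkene path would have the lower barrier holds: the barrier in electronic energy above the reactant at its lowest located minimum at ωB97M-V/def2-TZVP//B3LYP-D3(BJ)/def2-SVP in the gas phase on the E-alkene path, 32.1 kcal/mol, is lower than that on the Z-alkene path, 37.8 kcal/mol. As for the size of the separation, the blind forecast of 3.0 kcal/mol for the gap by which the E-alkene path would lie below the other, both barriers taken in electronic energy above the reactant at its lowest located minimum at ωB97M-V/def2-TZVP//B3LYP-D3(BJ)/def2-SVP in the gas phase, came out 2.7 kcal/mol too small.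

The E-alkene path is favoured over the Z-alkene path, of the paths computed. In numbers, the barrier in electronic energy above the reactant at its lowest located minimum at ωB97M-V/def2-TZVP//B3LYP-D3(BJ)/def2-SVP in the gas phase of the E-alkene path lies 5.7 kcal/mol below that of the Z-alkene path.

Next, the saddle points themselves. Bond orders are Wiberg bond orders in the IAO basis and charges are IAO charges, at B3LYP-D3(BJ)/def2-SVP. The transition state is central in both paths. On how much of the bond breaking is done, the mean share of their change in bond order that the two breaking bonds have made at the Z-alkene transition state, 57%, is larger than that at the E-alkene transition state, 51%. And how do C3-S5 and C6-S5 stand against each other at each saddle point? At the E-alkene transition state, C3-S5 is further along than C6-S5, and at the Z-alkene transition state, C6-S5 is less advanced than C3-S5.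

Now the charges and the timing of the two breaking bonds. The two paths are about the same in the charge on C3, the charge on C6 and the synchronicity, all at the transition state. One atom remains to look at, the departing sulfur: the charge on S5 at the Z-alkene transition state, 1.49 e, is more negative than that at the E-alkene transition state, 1.52 e.

On the product side, with sulfur dioxide gone, the reaction energy in electronic energy between the separate, relaxed molecules of the two sides at ωB97M-V/def2-TZVP//B3LYP-D3(BJ)/def2-SVP in the gas phase on the Z-alkene path, 19.6 kcal/mol, is higher than that on the E-alkene path, 17.3 kcal/mol. Finally, for the barriers on the method that built the geometries, the barrier in electronic energy above the reactant at its lowest located minimum at B3LYP-D3(BJ)/def2-SVP in the gas phase on the E-alkene path, 19.0 kcal/mol, is lower than that on the Z-alkene path, 23.4 kcal/mol.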